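Two bonds have to be made in `[CH:7]#[N+:1][NH-:3].CC[C:2]#[C:5]C(=O)OC>>CC[c:2]1[nH:3][n:1][cH:7][c:5]1C(=O)OC`: C7-C5 and N3-C2. The step drawn here, read from left to right, is a 1,3-dipolar cycloaddition of a nitrile imine to an alkyne. The dipole is a chain of three atoms with hydrogens as its one substituent at each end. C7 carries one hydrogen and a triple bond to N1. N1 carries the formal plus charge and a single bond to N3. N3 carries one hydrogen and the formal minus charge. The alkyne has a substituent at each end of its triple bond, C2-C5. C2 bears an ethyl group, and C5 bears a methyl ester group, joined through the carbonyl carbon. The two molecules pair up one way round: C7, the carbon end of the dipole, bonds to C5, the carbon with the ester group, and N3, the nitrogen end, bonds to C2, the carbon with the ethyl group. Every atom of both molecules stays in the product, and nothing leaves. C7-N1 is a triple bond in the dipole and C5-C2 a triple bond in the alkyne; each is a double bond in the product when the ring is written with alternating bonds. N1-N3 is drawn single on both sides. The product is a pyrazole, a five-membered ring of N3, N1, C7, C5 and C2 with the formal charges gone. The ester group now stands on the ring carbon next to the ring carbon C7, which keeps its hydrogen, and the ethyl group stands on the ring carbon next to N3, which keeps its hydrogen too. Geometries from B3LYP-D3(BJ)/def2-SVP; on them electronic energies in the gas phase, barriers from the separated molecules. At B3LYP/def2-SVP this step's barrier is 9.4 kcal/mol, at B3LYP-D3(BJ)/def2-SVP 3.7 kcal/mol: a move by -5.7 kcal/mol. That move has a median of -5.8 kcal/mol in its class (103 steps computed alike) and runs from -7.5 kcal/mol to -4.8 kcal/mol in eight of ten: this step lies inside that span. A next step of this class computed alike: its barrier at B3LYP/def2-SVP plus the class's median, give or take 1.7 kcal/mol, is what to expect at B3LYP-D3(BJ)/def2-SVP: it held in eight of ten or more of these steps. This step's own sum, 3.6 kcal/mol, misses its barrier at B3LYP-D3(BJ)/def2-SVP by 0.1 kcal/mol: within the allowance; without the median added the miss is 5.7 kcal/mol; this step is itself among the 103 steps counted.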